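Notes to self on the pyrone step. The forecaster saw the structures, the bonds that change, the level, the medium and the question, and it saw no number of the calculation. So start where it started, with the drawing: `COC(=O)[c:9]1c(=O)o[cH:6][cH:5][cH:2]1.C[Se][CH:8]=[CH2:3]>>COC(=O)[C@:9]12C(=O)O[C@H:6]([CH:5]=[CH:2]1)[CH2:3][C@@H:8]2[Se]C`. The step drawn here, read from left to right, is a Diels-Alder reaction of a 2-pyrone with an alkene. Partner A is `COC(=O)[c:9]1[cH:2][cH:5][cH:6]oc1=O`, which bears C2, C5, C6 and C9, and partner B is `[CH2:3]=[CH:8][Se]C`, which bears C3 and C8.

Reading the drawing: partner A has a six-membered ring made of C9, C2, C5, C6, the ring oxygen and the lactone carbon. C9 carries the ester group and is bonded to the lactone carbon. C6 is bonded to the ring oxygen. Partner B has selenium on C8 with a methyl group on the selenium, and C3 is the terminal methylene. Two bonds form, C9-C8 and C6-C3. In the drawn product C2-C5 rises to a double bond, while C9-C2, C5-C6 and C8-C3 each drop to a single bond. The lactone bridge stays and the product is bicyclic.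

Now the forecaster's line of thought. The forecaster reasoned that the lactone carbonyl and the ester on C9 would make the ring electron-poor. It reasoned that the selenium lone pair would push density onto C3. The forecaster judged C6 the most electrophilic end of the ring and expected the main orbital interaction to join it to C3. C6-C3 should therefore be the shorter of the two bonds at the transition state, and C9-C8 should lag clearly behind it. The forecaster argued that the ester and the selenium would each activate their partner and that the barrier would be kept down by this. The forecaster judged the transition state central because one bond would be fairly advanced and the other still long.

On to the calculation, beginning with the saddle point itself. The optimised structure has a single imaginary frequency of 529i cm-1. The path runs in one stage.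

How long are the two forming bonds there? Take the bond at the ester-bearing carbon. The path ends on a C9-C8 distance of 1.57 Å at the product end of the path, against a C9-C8 distance of 2.59 Å at the transition state. The forecast of 2.55 Å for C9-C8 came out 0.04 Å too short, which counts as a hit.

Then the bond at the ring-oxygen end. The path ends on a C6-C3 distance of 1.54 Å at the product end of the path, against a C6-C3 distance of 1.95 Å at the transition state. The forecast of 2.05 Å for C6-C3 came out 0.10 Å too long, which counts as a hit.

Distances alone leave open how much bonding has moved, so bond orders come next. For everything of that kind here, the bond orders are of Wiberg's kind, in the IAO basis and the charges are IAO charges. Starting with the forming pair, the bond order of C9-C8 at the transition state, 0.21, is smaller than that of C6-C3, 0.53. Around the old ring, the transition state carries C2-C5 with a bond order of 1.53 at the transition state, C9-C2 with a bond order of 1.32 and C5-C6 with a bond order of 1.25. The alkene of partner B stands at C8-C3 with a bond order of 1.42.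

How far along is that, as a share of the whole change? C9-C8 has covered 22% of the way to its product bond order, and C6-C3 has covered 54% of the way to its product bond order. The two forming bonds have made 38% of their change in bond order on average.

Now the look of the transition state as a whole. The blind forecast that the transition state would be central does not hold: the transition state is early.

The motion across the saddle is worth noting too. C9-C8 makes up 13% of the stretching of the two forming bonds in the imaginary mode, and C6-C3 makes up 87% of the stretching of the two forming bonds in the imaginary mode.

What about the frontier orbitals of the separate partners? Partner A has the HOMO of partner A at -6.9 eV at B3LYP-D3(BJ)/def2-SVP and the LUMO of partner A at -2.5 eV at B3LYP-D3(BJ)/def2-SVP. Partner B has the HOMO of partner B at -5.7 eV at B3LYP-D3(BJ)/def2-SVP and the LUMO of partner B at 0.2 eV at B3LYP-D3(BJ)/def2-SVP. Pairing them across, the gap from the HOMO of partner A to the LUMO of partner B at B3LYP-D3(BJ)/def2-SVP, 7.1 eV, is larger than the gap from the HOMO of partner B to the LUMO of partner A at B3LYP-D3(BJ)/def2-SVP, 3.3 eV.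

Energies last. What follows is electronic energy at B3LYP-D3(BJ)/def2-SVP in the gas phase wherever nothing else is named, with each barrier counted from the separated molecules. The overall step comes with a reaction energy of -26.5 kcal/mol in electronic energy between the separate, relaxed molecules of the two sides at B3LYP-D3(BJ)/def2-SVP in the gas phase.

For the climb, the same geometries were also evaluated with other functionals. One entry is a barrier in electronic energy above the separated molecules at B3LYP/6-31G(d)//B3LYP-D3(BJ)/def2-SVP in the gas phase that comes to 25.0 kcal/mol. Another is a barrier in electronic energy above the separated molecules at PBE0-D3(BJ)/def2-SVP//B3LYP-D3(BJ)/def2-SVP in the gas phase that comes to 10.3 kcal/mol. A third is a barrier in electronic energy above the separated molecules at ωB97X-D/def2-SVP//B3LYP-D3(BJ)/def2-SVP in the gas phase that comes to 16.8 kcal/mol.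

Continuum media next, one of each solvent. Going from the gas phase to the SMD (solvation model based on density) continuum model of toluene at B3LYP-D3(BJ)/def2-SVP, in electronic energy, lowers the barrier, counted from the separated molecules, by 1.1 kcal/mol. Going from the gas phase to the SMD (solvation model based on density) continuum model of acetonitrile at B3LYP-D3(BJ)/def2-SVP, in electronic energy, lowers the barrier, counted from the separated molecules, by 2.5 kcal/mol.

Back to the home level, where the climb can be split into what each partner pays and what the contact returns. Here the electronic distortion energy of partner A at B3LYP-D3(BJ)/def2-SVP in the gas phase, 24.3 kcal/mol, is larger than that of partner B, 10.2 kcal/mol. The 24.3 kcal/mol of electronic energy to distort partner A, the 10.2 kcal/mol of electronic energy to distort partner B and the electronic interaction energy of -21.8 kcal/mol between them add up to the barrier of 12.7 kcal/mol in electronic energy above the separated molecules at B3LYP-D3(BJ)/def2-SVP in the gas phase. The blind forecast of 16.0 kcal/mol for the barrier in electronic energy above the separated molecules at B3LYP-D3(BJ)/def2-SVP in the gas phase came out 3.3 kcal/mol too high.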